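`CC(C)[n:4]1[n:1][n:7][c:3](-c2ccccc2)[n:6]1`

Which groups sit on the reacting atoms? An isopropyl group stands on N4 and a phenyl group on C3. The ring of `CC(C)[n:4]1[n:1][n:7][c:3](-c2ccccc2)[n:6]1` has five atoms. Going round it, one meets N4, N1, N7, C3 and N6. C3-N7 breaks and N4-N1 breaks. The N1-N7 pair leaves as `N#N`, and N4, N6 and C3 stay joined as `CC(C)[N-][N+]#Cc1ccccc1`. The step drawn here, read from left to right, is a loss of dinitrogen from a 2,5-disubstituted tetrazole to a nitrile imine.

What would the drawing alone lead one to guess about the cost? The forecaster reasoned that the main price should be giving up the stabilisation of the ring and forming a high-energy dipole. It thought that the strong triple bond of dinitrogen would partly compensate. The forecaster argued that the phenyl group should ease the barrier by conjugating with the developing dipole. The isopropyl group was thought to favour opening slightly. The forecaster expected the products to lie above the reactant, with the triple bond keeping that penalty in check.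

Before any number can be trusted, what has to be fixed? The scale of the energies. Barriers are counted from the reactant at its lowest located minimum; unless something else is named they are given in electronic energy, in the gas phase, at ωB97M-V/def2-TZVP//B3LYP-D3(BJ)/def2-SVP.

How high, then, is the saddle point? The calculation finds a barrier of 52.2 kcal/mol in electronic energy above the reactant at its lowest located minimum at ωB97M-V/def2-TZVP//B3LYP-D3(BJ)/def2-SVP in the gas phase. The blind forecast of 41.0 kcal/mol for the barrier in electronic energy above the reactant at its lowest located minimum at ωB97M-V/def2-TZVP//B3LYP-D3(BJ)/def2-SVP in the gas phase lies 11.2 kcal/mol under the calculated value.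

And where does the step end? The two sides are separated by a reaction energy of 28.5 kcal/mol in electronic energy between the separate, relaxed molecules of the two sides at ωB97M-V/def2-TZVP//B3LYP-D3(BJ)/def2-SVP in the gas phase. As for this end point, the blind forecast of 12.0 kcal/mol for the reaction energy in electronic energy between the separate, relaxed molecules of the two sides at ωB97M-V/def2-TZVP//B3LYP-D3(BJ)/def2-SVP in the gas phase lies 16.5 kcal/mol under the calculated value.

A sceptic asks next how much of the barrier belongs to the chosen method. Keeping the structures of the saddle point and of the minima on both sides as B3LYP-D3(BJ)/def2-SVP gave them, the barrier in electronic energy above the reactant at its lowest located minimum in the gas phase is 44.6 kcal/mol at B3LYP-D3(BJ)/def2-SVP, 40.7 kcal/mol at B3LYP-D3(BJ)/def2-TZVP, 50.9 kcal/mol at M06-2X/def2-TZVP, 50.7 kcal/mol at PBE0-D3(BJ)/def2-TZVP and 52.2 kcal/mol at ωB97M-V/def2-TZVP.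

How far does each method move from the level that supplied the geometries? Begin with the same functional in a new basis set: set against B3LYP-D3(BJ)/def2-SVP, B3LYP-D3(BJ)/def2-TZVP//B3LYP-D3(BJ)/def2-SVP lowers the barrier, counted from the reactant at its lowest located minimum, by 3.9 kcal/mol, both in electronic energy in the gas phase. Another functional comes next, and set against B3LYP-D3(BJ)/def2-SVP, M06-2X/def2-TZVP//B3LYP-D3(BJ)/def2-SVP raises the barrier, counted from the reactant at its lowest located minimum, by 6.3 kcal/mol, both in electronic energy in the gas phase. With a third, set against B3LYP-D3(BJ)/def2-SVP, PBE0-D3(BJ)/def2-TZVP//B3LYP-D3(BJ)/def2-SVP raises the barrier, counted from the reactant at its lowest located minimum, by 6.2 kcal/mol, both in electronic energy in the gas phase.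

One question remains: what does a surrounding continuum do to the saddle point? Going from the gas phase to a conductor-like polarizable continuum model of acetonitrile at B3LYP-D3(BJ)/def2-SVP, in electronic energy, raises the barrier, counted from the reactant at its lowest located minimum, by 2.7 kcal/mol. A second model of that solvent can be put beside it, and going from the gas phase to the SMD (solvation model based on density) continuum model of acetonitrile at B3LYP-D3(BJ)/def2-SVP, in electronic energy, raises the barrier, counted from the reactant at its lowest located minimum, by 3.9 kcal/mol. The other solvent receives the same two treatments. Going from the gas phase to a conductor-like polarizable continuum model of toluene at B3LYP-D3(BJ)/def2-SVP, in electronic energy, raises the barrier, counted from the reactant at its lowest located minimum, by 1.6 kcal/mol. Finally, going from the gas phase to the SMD (solvation model based on density) continuum model of toluene at B3LYP-D3(BJ)/def2-SVP, in electronic energy, raises the barrier, counted from the reactant at its lowest located minimum, by 2.5 kcal/mol.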